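Read from the drawn structures, the furan `Cl[c:9]1[cH:1][cH:5][cH:2]o1` bears a chlorine on C9, one of the two ring carbons joined to the ring oxygen; C2, the other such carbon, bears a hydrogen. Its partner in the difluoromethyl member is the aldehyde `O=CC(F)F`, and in the acetoxymethyl member the aldehyde `CC(=O)OCC=O`. The reaction of the difluoromethyl member is `Cl[c:9]1o[cH:2][cH:5][cH:1]1.FC(F)[CH:4]=[O:6]>>FC(F)[C@H:4]1[C@:9]2(Cl)O[C@@H:2]([CH:5]=[CH:1]2)[O:6]1`, and that of the acetoxymethyl member is drawn alike. Two bonds form: C9-C4 and C2-O6. In the same step C4-O6, C1-C9 and C2-C5 drop to single bonds and C1-C5 rises to a double bond.

C4 is the aldehyde carbon, and the group that varies sits directly on it, on an atom that gains a bond. In the difluoromethyl member the carbon attached to C4 bears two fluorine atoms and a hydrogen; in the acetoxymethyl member it is a methylene carbon that bears the oxygen of an acetate ester. The chlorine on C9 and the rest of the furan are common to both reactions.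

Three questions are open. What does this exchange do to the barrier? What happens at C4 itself in the transition state? Where does each reaction end?

The level is ωB97M-V/def2-TZVP//B3LYP-D3(BJ)/def2-SVP in the gas phase, the energies are given in electronic energy and a barrier is counted from the separated molecules, unless something else is named. On the barrier itself, going from the difluoromethyl member to the acetoxymethyl member raises the barrier in electronic energy above the separated molecules at ωB97M-V/def2-TZVP//B3LYP-D3(BJ)/def2-SVP in the gas phase by 2.6 kcal/mol, from 18.4 kcal/mol to 21.0 kcal/mol.

Now the two saddle points, taken one member at a time. In the difluoromethyl member the reacting atoms form a ring of six atoms, and the transition state is endo, with difluoromethyl as the reference group. In the acetoxymethyl member the reacting atoms form a ring of six atoms, and the transition state is endo, with acetoxymethyl as the reference group. Along the path, the transition state is central in both members.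

The charges are IAO charges and the bond orders are of Wiberg's kind, in the IAO basis, at B3LYP-D3(BJ)/def2-SVP. The atom to ask about is C4, the carbon that carries the varied group and takes up the new bond to C9. Which charge does it carry in each saddle point? The charge on C4 at the transition state of the difluoromethyl member, 0.10 e, is more negative than that at the transition state of the acetoxymethyl member, 0.13 e.

And the other reacting atoms, and the way the two new bonds share the change? The two members are about the same in the mean share of their change in bond order that the two forming bonds have made, the charge on C9, the charge on C2, the charge on O6 and the synchronicity, all at the transition state.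

In the product, C9 and C2 are linked by three bridges: the furan oxygen, the pair C1 and C5, and the pair C4 and O6. The difluoromethyl member ends in `FC(F)[C@@H]1O[C@@H]2C=C[C@@]1(Cl)O2`, the acetoxymethyl member in `CC(=O)OC[C@@H]1O[C@@H]2C=C[C@@]1(Cl)O2`. The reaction energy in electronic energy between the separate, relaxed molecules of the two sides at ωB97M-V/def2-TZVP//B3LYP-D3(BJ)/def2-SVP in the gas phase for the acetoxymethyl member, -3.3 kcal/mol, is higher than that for the difluoromethyl member, -5.2 kcal/mol.

How do the two barriers stand at the geometry's own level? The barrier in electronic energy above the separated molecules at B3LYP-D3(BJ)/def2-SVP in the gas phase for the acetoxymethyl member, 17.8 kcal/mol, is higher than that for the difluoromethyl member, 16.2 kcal/mol.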